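`CC(C)Oc1ccc([CH2:1][c:9]2[n:5][o:3][c:8](=O)[o:4]2)cc1`

The methylene carbon C1 in `CC(C)Oc1ccc([CH2:1][c:9]2[n:5][o:3][c:8](=O)[o:4]2)cc1>>CC(C)Oc1ccc([CH2:1][N:5]=[C:9]=[O:4])cc1.O=[C:8]=[O:3]` stands between two groups: on one side a benzene ring that carries an isopropoxy group para to C1, on the other side C9, a carbon of the heterocycle. As drawn, from left to right, this step is a loss of carbon dioxide from a dioxazolone to an isocyanate (the Lossen type).

The dioxazolone ring of `CC(C)Oc1ccc([CH2:1][c:9]2[n:5][o:3][c:8](=O)[o:4]2)cc1` has five ring atoms, in the order C9, N5, O3, C8, O4, and O4 closes back on C9. The methylene group is the one substituent on this ring that is joined through carbon. C9 is tied to N5 by a double bond and to O4 by a single bond, and it bears C1 as its third neighbour. N5 has only its two ring neighbours, C9 and O3, and bears no hydrogen. O3 links N5 to C8, so the ring holds a nitrogen-oxygen bond. C8 is the carbonyl carbon of the ring: it bears an unlabelled exocyclic oxygen and is bound to both O3 and O4.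

The benzene ring and its isopropoxy group take no part in the bond changes. Three bonds break in this step. C1-C9 breaks, and the methylene carbon leaves the ring carbon. N5-O3 breaks and C8-O4 breaks, and the five ring atoms divide into a set of N5, C9 and O4 and a set of O3 and C8. One bond forms: in C1-N5, a new bond, the methylene carbon now bears nitrogen in place of C9. C9-O4 rises to a double bond, and C9 in `CC(C)Oc1ccc([CH2:1][N:5]=[C:9]=[O:4])cc1` bears two double bonds, one to N5 and one to O4. O3-C8 rises to a double bond, and C8 with its two oxygens departs as `O=C=O`.

Counted from the reactant at its lowest located minimum: electronic energies, gas phase, geometries from B3LYP-D3(BJ)/def2-SVP throughout. The barrier of this step: 36.7 kcal/mol at B3LYP-D3(BJ)/def2-SVP; 33.4 kcal/mol at B3LYP-D3(BJ)/def2-TZVP; the move, -3.3 kcal/mol. Over 132 steps of the class, computed alike, that change has a median of -3.9 kcal/mol; its middle eight tenths run from -4.5 kcal/mol to -3.1 kcal/mol: this step lies inside that span. What to allow for on a next step of this class computed alike: 0.8 kcal/mol around the barrier at B3LYP-D3(BJ)/def2-SVP with the class's median added, as in eight of ten or more of these steps. Held against this step: the sum, 32.8 kcal/mol, lies 0.6 kcal/mol from the barrier at B3LYP-D3(BJ)/def2-TZVP, 33.4 kcal/mol: inside the allowance. This step's barrier is better taken from ωB97M-V/def2-TZVP, which on the same geometries gives 41.9 kcal/mol.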